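The step is `C/[N:5]=[CH:9]/[C:2](C)=[C:1]=[O:6]>>C[N:5]1[C:2]2(C)[C:1](=[O:6])[CH:9]12`, and the groups at its reacting atoms can be read from the drawing: a methyl group sits on N5, a second methyl group sits on C2, and C9 carries one hydrogen. What changes in this step is this: a carbon-carbon bond forms, a carbon-nitrogen bond forms, a carbon-carbon double bond becomes a single bond and a carbon-nitrogen double bond becomes a single bond; the class of this step holds steps that start from one molecule, taken from a public data set and computed anew, that share one pattern of such changes with it. Of a structure only the changing bonds, and which of them have an atom in common, decide on membership; 9 non-hydrogen atoms is the largest member's size. The reactant is an open chain in which an imine unit and a ketene unit are joined through the single bond C2-C9. N5 is double-bonded to C9, while C1 lies between C2 and O6, double-bonded to each, and carries no hydrogen. No atom of the reactant bears a formal charge, and the drawing holds no ring. Two bonds form. C9-C1 is a new bond, joining the imine carbon to the ketene carbon that bears oxygen. C2-N5 is a new bond, joining the ketene carbon that bears methyl to the imine nitrogen. C2-C1 drops to a single bond, and C9-N5 drops to a single bond. The product holds two three-membered rings that share C2-C9: one made of C2, C9 and N5, the other of C2, C9 and C1. C1 is now a ketone carbon within its ring, N5 bears its methyl group and two ring carbons, C2 bears its methyl group and three ring atoms, and C9 bears its hydrogen and three ring atoms. Both barriers are electronic energies in the gas phase, counted from the minimum at the reactant end of the path, on geometries from B3LYP-D3(BJ)/def2-SVP. +0.3 kcal/mol: by so much this step's barrier moves from B3LYP-D3(BJ)/def2-SVP, 77.0 kcal/mol, to ωB97M-V/def2-TZVP, 77.3 kcal/mol. Eight of ten of the 91 steps of its class computed alike show a move between -6.6 kcal/mol and +1.3 kcal/mol, with a median of -2.8 kcal/mol: this step lies inside that span. A median move of -2.8 kcal/mol is less than the scatter around it: the allowance counts for more than the median; take the barrier at B3LYP-D3(BJ)/def2-SVP of a next step computed alike and add the median of its class; the barrier at ωB97M-V/def2-TZVP should lie within 4.1 kcal/mol of that: the sum lay that near in eight of ten or more of the steps counted. Taken as it is, this step's barrier at B3LYP-D3(BJ)/def2-SVP misses the one at ωB97M-V/def2-TZVP by 0.3 kcal/mol; the sum with the median, 74.2 kcal/mol, is 3.1 kcal/mol off, within the allowance; on this step the median added makes the miss larger, not smaller. This step is itself among the 91 steps counted.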